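What the forecaster could see: the structures, the bonds that change, the level, the medium and the question asked. What it could not see: any number of the calculation.

These are my notes on one step, so first the drawing: `C[N:7]=[N+:3]=[N-:8].COC(OC)[CH:9]=[C:6](C)C>>COC(OC)[C@@H:9]1[N:8]=[N:3][N:7](C)[C:6]1(C)C`. The step drawn here, read from left to right, is a 1,3-dipolar cycloaddition of an azide to an alkene. Partner A is `C[N:7]=[N+:3]=[N-:8]`, which bears N3, N7 and N8, and partner B is `COC([CH:9]=[C:6](C)C)OC`, which bears C6 and C9.

Reading off the labels: N7 carries the methyl group of the azide, N3 is the middle nitrogen and N8 is the terminal one. C6 carries two methyl groups, and C9 carries one hydrogen and the carbon with the two methoxy groups. N7-C6 and N8-C9 form, C6-C9 drops to a single bond, and N7-N3 drops to a single bond. The ring that closes holds five atoms: N7, N3, N8, C9 and C6.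

Now the forecast, from the structures alone. The forecaster reasoned that the two methyl groups on C6 would make that carbon the harder one to reach and the more electron-rich end of the double bond, though the latter is probably mistaken, since they push π density toward C9. It thought that the group on C9 would withdraw mildly and leave C9 easier to reach and slightly more electrophilic, though this last is probably mistaken too, as C6 should be the more electrophilic carbon. It mistook N8 for the nucleophilic end of the azide and N7 for the electrophilic end, whereas the substituted N7 is the nucleophilic end and the terminal N8 the electrophilic one. The forecaster concluded that N8-C9 would be the shorter bond at the transition state and that N7-C6 would be notably longer. The forecaster judged that both bonds would be partly formed at the transition state and that this point would be central. The forecaster judged methyl azide a sluggish dipole, and it expected no strong activation from the alkene. The forecaster assumed that both points would show in the barrier.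

Now the calculation, lengths first. The calculation has an N7-C6 distance of 2.19 Å at the transition state. The forecast of 2.45 Å for N7-C6 proved 0.26 Å too long. The other forming bond comes in at an N8-C9 distance of 2.13 Å. The forecast of 2.12 Å for N8-C9 proved 0.01 Å too short, which counts as a hit. The path ends with an N7-C6 distance of 1.49 Å at the product end of the path and an N8-C9 distance of 1.49 Å.

How far have the bonds come? For the bonding, by bond order is meant the Wiberg bond order in the IAO basis, by charge the IAO charge, at B3LYP-D3(BJ)/def2-SVP. The forming bonds stand as N7-C6 with a bond order of 0.29 at the transition state and N8-C9 with a bond order of 0.36. Inside the partners there is N7-N3 with a bond order of 1.43, C6-C9 with a bond order of 1.48 and N3-N8 with a bond order of 2.07. The two forming bonds also come with a synchronicity of 0.92 at the transition state. N7-C6 has covered 32% of the way to its product bond order at the transition state, and N8-C9 has covered 37% of the way to its product bond order. The two forming bonds have made 34% of their change in bond order on average. The blind forecast that the transition state would be central does not hold: this is an early transition state.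

On the frontier orbitals, the gap from the HOMO of partner B to the LUMO of partner A at B3LYP-D3(BJ)/def2-SVP, 5.9 eV, is smaller than the gap from the HOMO of partner A to the LUMO of partner B at B3LYP-D3(BJ)/def2-SVP, 7.3 eV. On charge, partner B has given up 0.06 e of charge at the transition state, and partner A has taken up 0.06 e of charge at the transition state.

Energies last. Unless something else is named, an energy here is an electronic energy at ωB97M-V/def2-TZVP on geometries from B3LYP-D3(BJ)/def2-SVP in the gas phase and a barrier is counted from the complex of the two partners. The step overall comes to a -23.3 kcal/mol reaction energy at ωB97M-V/def2-TZVP//B3LYP-D3(BJ)/def2-SVP in the gas phase, in electronic energy, between the minima at the two ends of the path. For the cost of reaching the transition state, the electronic distortion energy of partner A at B3LYP-D3(BJ)/def2-SVP in the gas phase, 21.9 kcal/mol, is larger than that of partner B, 8.7 kcal/mol. Against that stands an electronic interaction energy of -17.8 kcal/mol between the two distorted partners at the transition state at B3LYP-D3(BJ)/def2-SVP in the gas phase. The 21.9 kcal/mol of electronic energy to distort partner A, the 8.7 kcal/mol of electronic energy to distort partner B and the electronic interaction energy of -17.8 kcal/mol between them add up to the barrier of 12.8 kcal/mol in electronic energy above the separated molecules at B3LYP-D3(BJ)/def2-SVP in the gas phase. Next comes a 25.2 kcal/mol barrier at ωB97M-V/def2-TZVP//B3LYP-D3(BJ)/def2-SVP in the gas phase, in electronic energy, above the complex of the two partners. The blind forecast of 23.0 kcal/mol for the barrier in electronic energy above the complex of the two partners at ωB97M-V/def2-TZVP//B3LYP-D3(BJ)/def2-SVP in the gas phase proved 2.2 kcal/mol too low.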